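Let us start with what is drawn. One partner is `NO[C:2]1([NH2:4])C[CH2:1]1`, a three-membered carbon ring. Its ring carbon C2 carries two heteroatom groups: the amino group with N4 and its hydrogen H4, and an aminooxy group attached through oxygen. C1 is a ring methylene directly bonded to C2. The other partner is `[NH:9]=[CH2:5]`, a methylene carbon C5 doubly bonded to N9. The product is the open chain `[H]/[N:4]=[C:2](\C[CH2:1][CH2:5][NH2:9])ON`.

We read the bond changes off these drawings. C5-C1 forms and N9-H4 forms. C1-C2 breaks, which opens the ring, and N4-H4 breaks. C2-N4 rises to a double bond, and C5-N9 drops to a single bond. The atoms C1, C2, N4, H4, N9 and C5 make up a ring of six atoms at the transition state.

What would one expect from the structures alone? The forecaster pictured the ring bond standing in for a double bond, with the imine as the partner that takes both the carbon and the hydrogen. The forecaster reasoned that the ring carbon would attack the imine carbon at the outset, and that positive character growing at C2 would be steadied by the two heteroatoms attached there. The forecaster concluded that the hydrogen transfer could therefore wait until the new carbon-carbon bond was made, so the path should run in two stages through a single transition state. For the height, the forecaster argued that a ring bond should give its electrons less readily than a true double bond, and that the groups on C2 should ease the climb again. With such a climb and an expected release of energy, the forecaster judged that the transition state would be central.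

Now we walk the path, and we need our conventions: barriers are counted from the complex of the two partners; unless something else is named they are given in electronic energy, in the gas phase, at B3LYP-D3(BJ)/def2-SVP. Also, by bond order is meant the Wiberg bond order in the IAO basis.

We stop close to the top and look at all four bonds of the six-membered array at once: 50% into the stretch of the path in which the bonds change, the electronic energy at B3LYP-D3(BJ)/def2-SVP in the gas phase stands at 32.3 kcal/mol above the complex of the two partners; C5-C1 is 2.42 Å long (bond order 0.31), N9-H4 is 1.56 Å long (0.24), C1-C2 is 2.12 Å long (0.34), N4-H4 is 1.11 Å long (0.65). Where is the saddle point itself? The calculation says that the transition state lies at 53% of the stretch of the path in which the bonds change. On its position: the blind forecast that the transition state would be central holds: judged by how far the bond changes have come, the transition state is central.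

For the height of the top, the calculation gives a barrier of 32.5 kcal/mol in electronic energy above the complex of the two partners at B3LYP-D3(BJ)/def2-SVP in the gas phase. Single points on the same geometries give a barrier of 41.3 kcal/mol in electronic energy above the complex of the two partners at ωB97M-V/def2-TZVP//B3LYP-D3(BJ)/def2-SVP in the gas phase. On the height: the blind forecast of 27.0 kcal/mol for the barrier in electronic energy above the complex of the two partners at B3LYP-D3(BJ)/def2-SVP in the gas phase came out 5.5 kcal/mol too low.

Next comes the question of sequence among the carbon-carbon bonds. According to the calculation, along the path C5-C1 lags behind C1-C2. For the pair that moves the hydrogen, along the path N4-H4 and N9-H4 change together. On the new carbon-carbon bond against the new bond to hydrogen: the blind forecast that C5-C1 would change before N9-H4 along the path gets no firm call, as the numbers point both ways: the bond orders close to the top lean for it and put C5-C1 ahead, while the lengths near the product end put N9-H4 ahead. On the overall shape of the path: the forecast that the path would run in two stages does not hold: along the path the bonds change in one stage.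

Finally we go to the product end and check where H4 sits and what remains of the former ring bond: 98% into the stretch of the path in which the bonds change, the electronic energy at B3LYP-D3(BJ)/def2-SVP in the gas phase stands at -9.9 kcal/mol above the complex of the two partners; C5-C1 is 1.79 Å long (bond order 0.89), N9-H4 is 1.02 Å long (0.87), C1-C2 is 2.34 Å long (0.03), N4-H4 is 1.96 Å long (0.05).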